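Notes to self on what "the barrier" of this cycloaddition means. Start with the drawn structures. The diene `[CH2:2]=[CH:7]/[CH:8]=[CH:4]/C` has a methyl group on C4 and nothing but hydrogens on its other end, C2. The alkene `N#C/[CH:1]=[CH:5]/Cl` carries a cyano group on C1 and a chlorine on C5. The new bonds are C2-C1 and C4-C5. In the product, C7-C8 is drawn as a double bond, C2-C7, C4-C8 and C1-C5 have dropped from double to single bonds, and the methyl, chlorine and cyano groups sit on three neighbouring ring carbons. The reacting atoms form a ring of six at the exo saddle point.

The forecaster reasoned that the cyano group pulls electrons out of the alkene while it thought the methyl group pushes up the filled orbital of the diene. A matched pair of this sort should have a barrier under that of a plain unsubstituted pair. The forecaster thought that the trans pattern on the alkene and the exo approach would add something back. For the reaction energy, the forecaster argued that trading two pi bonds for two sigma bonds should release a lot of energy, and it thought the substituents would offset that hardly at all.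

Convention for everything below: energies are given in electronic energy at ωB97M-V/def2-TZVP//B3LYP-D3(BJ)/def2-SVP in the gas phase, unless something else is named, and a barrier is counted from the separated molecules. For the climb itself the calculation gives a barrier in electronic energy above the separated molecules at ωB97M-V/def2-TZVP//B3LYP-D3(BJ)/def2-SVP in the gas phase that comes to 19.4 kcal/mol. On the height: the blind forecast of 19.0 kcal/mol for the barrier in electronic energy above the separated molecules at ωB97M-V/def2-TZVP//B3LYP-D3(BJ)/def2-SVP in the gas phase lies 0.4 kcal/mol under the calculated value and counts as a hit. The other side of the step has a reaction energy of -47.8 kcal/mol in electronic energy between the separate, relaxed molecules of the two sides at ωB97M-V/def2-TZVP//B3LYP-D3(BJ)/def2-SVP in the gas phase. The blind forecast of -38.0 kcal/mol for the reaction energy in electronic energy between the separate, relaxed molecules of the two sides at ωB97M-V/def2-TZVP//B3LYP-D3(BJ)/def2-SVP in the gas phase lies 9.8 kcal/mol over the calculated value.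

Now the kinds of energy. Zero-point energy is the vibrational energy a molecule keeps even in its lowest vibrational state. With it included I get a barrier in electronic energy with zero-point energy above the separated molecules at ωB97M-V/def2-TZVP//B3LYP-D3(BJ)/def2-SVP in the gas phase that comes to 21.2 kcal/mol. The thermal step beyond that leads to a barrier in enthalpy above the separated molecules at ωB97M-V/def2-TZVP//B3LYP-D3(BJ)/def2-SVP in the gas phase that comes to 20.3 kcal/mol. Next in line is a barrier in free energy (harmonic, 1 atm) above the separated molecules at ωB97M-V/def2-TZVP//B3LYP-D3(BJ)/def2-SVP in the gas phase that comes to 34.4 kcal/mol. Treating the soft vibrations differently yields a barrier in free energy (low modes after Grimme, 1 atm) above the separated molecules at ωB97M-V/def2-TZVP//B3LYP-D3(BJ)/def2-SVP in the gas phase that comes to 34.8 kcal/mol. Changing the standard state of the harmonic value leaves a barrier in free energy (harmonic, 1 M) above the separated molecules at ωB97M-V/def2-TZVP//B3LYP-D3(BJ)/def2-SVP in the gas phase that comes to 32.5 kcal/mol.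

Then the level of theory: keeping the structures of the saddle point and of the minima on both sides as B3LYP-D3(BJ)/def2-SVP gave them, the barrier in electronic energy above the separated molecules in the gas phase is 13.4 kcal/mol at B3LYP-D3(BJ)/def2-SVP, 15.8 kcal/mol at M06-2X/6-311+G(d,p), 15.5 kcal/mol at M06-2X/6-31G(d) and 19.4 kcal/mol at ωB97M-V/def2-TZVP. Against the geometry's own level, in electronic energy in the gas phase, the change from B3LYP-D3(BJ)/def2-SVP to M06-2X/6-311+G(d,p)//B3LYP-D3(BJ)/def2-SVP raises the barrier, counted from the separated molecules, by 2.4 kcal/mol. Likewise, in electronic energy in the gas phase, the change from B3LYP-D3(BJ)/def2-SVP to M06-2X/6-31G(d)//B3LYP-D3(BJ)/def2-SVP raises the barrier, counted from the separated molecules, by 2.1 kcal/mol.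

Solvent models come at the end. Going from the gas phase to the SMD (solvation model based on density) continuum model of toluene at B3LYP-D3(BJ)/def2-SVP, in electronic energy, moves the barrier, counted from the separated molecules, by 0.4 kcal/mol, which counts as about the same. For the polar medium, going from the gas phase to the SMD (solvation model based on density) continuum model of acetonitrile at B3LYP-D3(BJ)/def2-SVP, in electronic energy, moves the barrier, counted from the separated molecules, by 0.2 kcal/mol, which counts as about the same.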